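`COC(OC)[C:6]#[N+:8][S-:5].C[C:9]#[C:4]C(F)(F)F>>COC(OC)[c:6]1[n:8][s:5][c:9](C)[c:4]1C(F)(F)F`

`Fc1c(F)c(F)c([C:6]#[N+:8][S-:5])c(F)c1F.C[C:9]#[C:4]C(F)(F)F>>C[c:9]1[s:5][n:8][c:6](-c2c(F)c(F)c(F)c(F)c2F)[c:4]1C(F)(F)F`

Taken from left to right as drawn, each of the two reactions is a 1,3-dipolar cycloaddition of a nitrile sulfide to an alkyne.

One thing separates the two drawings: the group on C6, a dimethoxymethyl group in the dimethoxymethyl member and a pentafluorophenyl group in the pentafluorophenyl member. On the left-hand side of each reaction stand two molecules. One is the nitrile sulfide, a chain of C6, N8 and S5 with a triple bond C6-N8, a positive charge on N8 and a negative charge on S5. The other, the same in both members, is an alkyne with a triple bond C4-C9, a trifluoromethyl group on C4 and a methyl group on C9. On the right-hand side stands one molecule, built around a five-membered ring of three carbons, one nitrogen and one sulfur. Two new bonds close that ring: C6-C4 and S5-C9. No pair of bonded atoms comes apart: C6-N8 and C4-C9 remain as ring bonds on the right, but neither is drawn triple there, and the charges on N8 and S5 are gone. The changed group is bonded directly to C6 on both sides, an atom whose bonds change. On the left it sits at the carbon end of the nitrile sulfide; on the right it sits on a ring carbon, between N8 and C4.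

The structures of reactants and products were optimised once, at B3LYP-D3(BJ)/def2-SVP, and both levels use them; reaction energies are ranked with their signs, the more negative being the lower, and not ranked at 1.0 kcal/mol or less apart; both reaction energies are defined alike: the difference between the separate, relaxed molecules of the two sides, with the left-hand side subtracted; the four reaction energies are electronic energies, computed for the gas phase.

The dimethoxymethyl member has a reaction energy of -85.6 kcal/mol at B3LYP-D3(BJ)/def2-SVP, the pentafluorophenyl member one of -81.6 kcal/mol, so that the dimethoxymethyl member lies 4.0 kcal/mol lower.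

At B3LYP-D3(BJ)/def2-TZVP the dimethoxymethyl member shows a reaction energy of -80.1 kcal/mol, the pentafluorophenyl member one of -77.9 kcal/mol; the dimethoxymethyl member's reaction energy is the lower of the two, by 2.2 kcal/mol.

On paper, the pentafluorophenyl member's reaction forwards and the dimethoxymethyl member's backwards add up to an exchange, whose energy is the pentafluorophenyl member's reaction energy less the dimethoxymethyl member's.

The shifts from B3LYP-D3(BJ)/def2-SVP to B3LYP-D3(BJ)/def2-TZVP are +5.5 kcal/mol (the dimethoxymethyl member) and +3.7 kcal/mol (the pentafluorophenyl member); the difference between the two changes by 1.8 kcal/mol, from +4.0 kcal/mol to +2.2 kcal/mol.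

Within the class (434 counted pairs from 325 reactions), the median shift of a reaction energy is 2.8 kcal/mol in size, the median change of a difference 0.3 kcal/mol; eight in ten differences change by 0.8 kcal/mol or less; 229 pairs can be ranked at B3LYP-D3(BJ)/def2-SVP, and at B3LYP-D3(BJ)/def2-TZVP the ranking is unchanged in 213, reversed in none and lost, as too close, in 16; this pair was itself counted for the class.

For a pair of the class that was not counted, the difference at B3LYP-D3(BJ)/def2-SVP is kept as the estimate at B3LYP-D3(BJ)/def2-TZVP, with 0.8 kcal/mol either way covering eight cases out of ten; the lower member stays the lower in 213 of 229 pairs that can be ranked; single reaction energies are shifted at least twice as much, 2.8 kcal/mol against 0.3 kcal/mol in the median; whether either level is right in itself, these counts do not say.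

For this pair the rule is off by 1.8 kcal/mol, a miss outside the 0.8 kcal/mol that covers eight pairs in ten; the ranking is the same both times: the dimethoxymethyl member lies lower at B3LYP-D3(BJ)/def2-SVP and at B3LYP-D3(BJ)/def2-TZVP.

How often such an estimate holds was counted on some computed cases of the class; for further cases it may hold less often.

The reaction energies are better taken from ωB97M-V/def2-TZVP, which on the same geometries gives -90.9 kcal/mol for the dimethoxymethyl member and -91.0 kcal/mol for the pentafluorophenyl member. By those values the two reaction energies are too close to rank.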